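`CCOC(=O)[C:7]#[N+:9][O-:4].C1[CH:5]=[CH:8]1`

Two bonds have to be made here, C7-C5 and O4-C8, and two drawn bonds give up order: C7-N9 drops to a double bond and C5-C8 drops to a single bond. Nothing breaks outright in the drawing. The whole change, with labels on the reacting atoms, is `CCOC(=O)[C:7]#[N+:9][O-:4].C1[CH:5]=[CH:8]1>>CCOC(=O)[C:7]1=[N:9][O:4][C@H:8]2C[C@@H:5]12`.

Take the partners one at a time. The first is `CCOC(=O)[C:7]#[N+:9][O-:4]`. Read from the left, it starts as an ethyl ester, and the carbonyl carbon of that ester is attached to C7. The ester group is the only substituent on C7. Next along the chain comes N9, with a formal positive charge, and at the end stands O4, with a formal negative charge. So the business end of this molecule is a chain of three atoms, and its two ends, C7 and O4, are the atoms that take on new partners.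

The second is `[CH:8]1=[CH:5]C1`, a ring of three carbons. C5 and C8 are the two carbons of its double bond, and a methylene carbon closes the ring. C5 and C8 carry one hydrogen each and no other group, and as drawn only their labels tell them apart.

The product is `CCOC(=O)[C:7]1=[N:9][O:4][C@H:8]2C[C@@H:5]12`, and it is drawn with no formal charges. Its new ring has five atoms, in the order C7, N9, O4, C8, C5. The three-membered ring is still there with its methylene carbon, and it shares C5 and C8 with the new ring, so the product is two fused rings. The ester group stays on C7, now a ring carbon between N9 and C5. O4 is now the ring oxygen between N9 and C8. C5 and C8 each keep their hydrogen and are the two stereocentres of the drawing. This is one reaction step, and the five reacting atoms make up a ring at its transition state.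

54 reactions that we have computed ourselves make up a card of this reaction's class: each, as drawn, a 1,3-dipolar cycloaddition of a nitrile oxide to an alkene, each with a path that joins its two ends; all of them pair a nitrile oxide with a cyclopropene. The level is ωB97M-V/def2-TZVP//B3LYP-D3(BJ)/def2-SVP in the gas phase, the energies are electronic, and a barrier counts from the separated molecules. The card's median barrier is 9.7 kcal/mol, and eight of ten of its barriers lie between 8.6 kcal/mol and 12.7 kcal/mol. As an estimate for a member left out, the median of the others has a mean absolute error of 1.4 kcal/mol; for 70% of the members it lies within two kcal/mol. For this reaction the estimate, the median of the other members, is 9.7 kcal/mol. The barrier from the calculation itself is 8.1 kcal/mol. Against the card's middle eight tenths this barrier lies under the span's lower end. The estimate missed by 1.6 kcal/mol, too high; that is about as large as the card's mean error of 1.4 kcal/mol. At the saddle point, C7-C5 measures 2.26 Å to 2.31 Å in eight of ten of the card's reactions, 2.28 Å by the card's estimate and 2.26 Å in the calculation; O4-C8 measures 2.35 Å to 2.52 Å in eight of ten of the card's reactions, 2.43 Å by the card's estimate and 2.53 Å in the calculation. By how far its bonds have changed, this is an early transition state.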